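Which bonds have to be made and which broken in `C[C:5](/[CH:9]=[N:2]/c1ccc(OC(F)(F)F)cc1)=[N+:4]=[N-:8]>>C[c:5]1[cH:9][n:2](-c2ccc(OC(F)(F)F)cc2)[n:8][n:4]1`? N2-N8 forms, the one new bond of the step, and the drawing marks no bond that breaks. The step drawn here, read from left to right, is a ring closure of an alpha-diazoimine to a 1,2,3-triazole.

A sceptic wants the rest of the bookkeeping from the drawn structures. C5 carries the methyl group and is bonded to C9 and N4, while N2 carries the benzene ring with its trifluoromethoxy group. In the reactant N4 bears a formal plus charge and N8 a formal minus charge; the product has neither. C5, C9, N2, N8 and N4 make up the five-membered ring of the drawn product. With that ring drawn in localised bonds, C9-C5 rises to a double bond, and N2-C9 and C5-N4 each drop to a single bond.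

None of this says how high the pass is. A barrier is a number at some level, so the level has to be named. The saddle point and the minima on both sides were optimised at B3LYP-D3(BJ)/def2-SVP, and each other level below is a single point on those structures. Three questions stay open. What does each change of level do to the barrier? What does the barrier come to at each level? And what of the reaction energy? Unless something else is named, an energy here is an electronic energy at B3LYP-D3(BJ)/def2-SVP in the gas phase, and a barrier is counted from the minimum at the reactant end of the path.

Start with the dispersion term. How much does it move this barrier? At B3LYP-D3(BJ)/def2-SVP, in electronic energy, the D3(BJ) dispersion term moves the barrier, counted from the minimum at the reactant end of the path, by 0.7 kcal/mol, which counts as about the same.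

Next comes the basis set. What does a change of basis set alone do? Going from B3LYP-D3(BJ)/def2-SVP to B3LYP-D3(BJ)/6-31G(d)//B3LYP-D3(BJ)/def2-SVP, in electronic energy in the gas phase, moves the barrier, counted from the minimum at the reactant end of the path, by 0.2 kcal/mol, which counts as about the same. A second basis set needs the same check. Going from B3LYP-D3(BJ)/def2-SVP to B3LYP-D3(BJ)/def2-TZVP//B3LYP-D3(BJ)/def2-SVP, in electronic energy in the gas phase, raises the barrier, counted from the minimum at the reactant end of the path, by 1.3 kcal/mol. What remains is a level with another functional as well as another basis set. Going from B3LYP-D3(BJ)/def2-SVP to M06-2X/def2-TZVP//B3LYP-D3(BJ)/def2-SVP, in electronic energy in the gas phase, raises the barrier, counted from the minimum at the reactant end of the path, by 4.4 kcal/mol.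

Shifts alone leave the sceptic short of the barriers themselves, so here they come, level by level. With the saddle point and the minima on both sides kept as optimised at B3LYP-D3(BJ)/def2-SVP, the barrier in electronic energy above the minimum at the reactant end of the path in the gas phase comes to 6.8 kcal/mol at B3LYP-D3(BJ)/def2-SVP, 7.5 kcal/mol at B3LYP/def2-SVP, 6.6 kcal/mol at B3LYP-D3(BJ)/6-31G(d), 8.1 kcal/mol at B3LYP-D3(BJ)/def2-TZVP and 11.3 kcal/mol at M06-2X/def2-TZVP.

One check remains, at the other end of the path. What separates the two minima? The step carries a -20.3 kcal/mol reaction energy in electronic energy between the minima at the two ends of the path at B3LYP-D3(BJ)/def2-SVP in the gas phase. In the same order of levels, next comes a -19.4 kcal/mol reaction energy in electronic energy between the minima at the two ends of the path at B3LYP/def2-SVP//B3LYP-D3(BJ)/def2-SVP in the gas phase. Then stands a -20.9 kcal/mol reaction energy in electronic energy between the minima at the two ends of the path at B3LYP-D3(BJ)/6-31G(d)//B3LYP-D3(BJ)/def2-SVP in the gas phase. After that the calculation has a -18.0 kcal/mol reaction energy in electronic energy between the minima at the two ends of the path at B3LYP-D3(BJ)/def2-TZVP//B3LYP-D3(BJ)/def2-SVP in the gas phase. The account of this ring closure ends with a -23.0 kcal/mol reaction energy in electronic energy between the minima at the two ends of the path at M06-2X/def2-TZVP//B3LYP-D3(BJ)/def2-SVP in the gas phase.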